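`c1ccc(C[C@H:1]2[CH:2]=[CH:4][CH2:6]2)cc1>>c1ccc(C/[CH:1]=[CH:2]/[CH:4]=[CH2:6])cc1`

`Clc1ccccc1[C@H:1]1[CH:2]=[CH:4][CH2:6]1>>Clc1ccccc1/[CH:1]=[CH:2]/[CH:4]=[CH2:6]`

The pair shown is made of two reactions of a single class: from left to right as drawn, an electrocyclic ring opening of a cyclobutene each time.

One swap separates the two: the group on C1 is benzyl in the benzyl member and 2-chlorophenyl in the 2-chlorophenyl member. Left-hand side, each time: a four-membered ring of C1, C2, C4 and C6, with the double bond between C2 and C4, C6 a methylene carbon and C1 carrying the group. Right-hand side, each time: an open-chain diene running C1, C2, C4, C6, with C6 as the methylene end and the group on the opposite end. The bond changes are the same in both members, noted once here. C1-C6 breaks, and the ring is gone. C1-C2 rises to a double bond. C4-C6 rises to a double bond. C2-C4 drops to a single bond. Placing of the group, on both sides of each reaction: it sits on C1, an atom whose bonds change. In the benzyl member a methylene carbon is bonded to C1, and the phenyl ring hangs on that carbon. In the 2-chlorophenyl member a ring carbon is bonded straight to C1, and the chlorine stands on the neighbouring ring carbon, further off from the atoms whose bonds change.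

Structures are not part of the comparison: reactants and products are the gas-phase ones in both media; neither the kind of energy nor the level changes: each number is an electronic reaction energy at B3LYP-D3(BJ)/def2-SVP; one definition serves both members: right-hand side less left-hand side, taken between the reactant and the product, each at its lowest located minimum; a difference of 1.0 kcal/mol or less is too close to call; above that, the lower reaction energy is the more negative or less positive one.

The benzyl member has a reaction energy of -12.9 kcal/mol in the gas phase, the 2-chlorophenyl member one of -15.8 kcal/mol; the difference comes to 2.9 kcal/mol, and the lower value belongs to the 2-chlorophenyl member.

In a conductor-like polarizable continuum model of toluene, -13.4 kcal/mol is computed as the reaction energy of the benzyl member, -16.2 kcal/mol as that of the 2-chlorophenyl member, so that the 2-chlorophenyl member lies 2.8 kcal/mol lower.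

The difference, the 2-chlorophenyl member's reaction energy less the benzyl member's, is what a formal exchange would cost or give: the 2-chlorophenyl member's reaction forwards together with the benzyl member's backwards.

The shifts from the gas phase to the conductor-like model of toluene are -0.5 kcal/mol (the benzyl member) and -0.4 kcal/mol (the 2-chlorophenyl member); the difference reads -2.9 kcal/mol in the gas phase and -2.8 kcal/mol in the conductor-like model of toluene and so changes by 0.1 kcal/mol.

For 177 pairs from 120 reactions of the class, this change of medium shifts a reaction energy by 0.4 kcal/mol and the difference within a pair by 0.2 kcal/mol, median sizes; in eight pairs out of ten the difference changes by at most 0.4 kcal/mol; a lower member can be named in the gas phase in 114 pairs: in the conductor-like model of toluene the same member is lower in 108, the other in none, and the call is too close in 6; this pair is part of that count.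

Given a further pair from this class, the difference in the gas phase is kept as the estimate in the conductor-like model of toluene, with 0.4 kcal/mol either way covering eight cases out of ten; the lower member stays the lower in 108 of 114 pairs that can be ranked; one reaction energy alone shifts by 0.4 kcal/mol in the median, at least double the 0.2 kcal/mol of a difference; the 0.4 kcal/mol reflects how the differences scatter, not how accurate the continuum model is.

In this pair the difference changes by 0.1 kcal/mol, within the rule's 0.4 kcal/mol; the ranking is the same both times: the 2-chlorophenyl member lies lower in the gas phase and in the conductor-like model of toluene.

How often such an estimate holds was counted on some computed cases of the class; for further cases it may hold less often.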